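Take the step as drawn: `c1(cc(C#N)[c:6](c(C(C)(C)C)c1)[O-:8])C(=O)N1CCCC1.[Br:1][CH2:3]C=C>>C1CCN(C1)C(=O)c1cc([c:6](c(c1)C(C)(C)C)[O:8][CH2:3]C=C)C#N.[Br-:1]`. O8 carries the negative charge and is bonded to C6, and the two ring carbons next to C6 bear a tert-butyl group and a cyano group. C3 is a methylene carbon with Br1 on one side and a vinyl group on the other. The bond O8-C3 forms and C3-Br1 breaks. What happens here is a substitution of halide by an aryloxide.

A careful reader asks two things before accepting any height for this saddle point. Which kind of energy is meant? And counted from what? A number given without those answers says nothing, so the convention comes first: barriers count from the isolated molecules, in gas-phase electronic energy, except where stated. Behind both geometries and energies stands OrbMol v2, which is a neural network potential.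

How high, then, is the saddle point? The calculation assigns the step a barrier of 8.3 kcal/mol in electronic energy above the isolated molecules. A single initial conformer stands behind the barrier.

Does that height survive once vibrations, rotations and translations enter the energy? On the scale of free energy (low modes treated after Grimme, 1 atm and 298 K), the barrier from the isolated molecules lies 13.3 kcal/mol higher than in electronic energy. The treatment of low modes after Grimme places each vibration's entropy between that of a harmonic oscillator and that of a free rotor, closer to the rotor the softer the vibration, while zero-point energy and enthalpy stay harmonic. The step then carries a barrier of 21.6 kcal/mol in free energy above the isolated molecules.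

What remains to be checked is the zero. Must it be the isolated molecules, or can the same saddle point be measured from another minimum? From the two partners' complex the electronic barrier is 9.9 kcal/mol higher than from the separated molecules. That second count comes to a barrier of 18.2 kcal/mol in electronic energy above the partners' complex. Its counterpart for the other kind of energy is a barrier of 19.5 kcal/mol in free energy above the partners' complex. The potential was trained to match ωB97M-V in def2-TZVPD.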